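Exam question: in the step drawn here, which groups sit at the reacting atoms, and which bonds change between which atoms? The groups can be read off the structures: `[CH:7]#[N+:2][NH-:5].CCO[C:9](C)=[CH2:8]>>CCO[C@@:9]1(C)[CH:7]=[N:2][NH:5][CH2:8]1`. As drawn, from left to right, this step is a 1,3-dipolar cycloaddition of a nitrile imine to an alkene. In the nitrile imine, C7 is a terminal carbon carrying one hydrogen and joined by a triple bond to N2, which bears the positive formal charge; N5, on the other side of N2, carries one hydrogen and the negative formal charge. In the alkene, C9 carries an ethoxy group and a methyl group, and its double bond runs to C8, a methylene end. Two bonds form: C7-C9 and N5-C8. C7-N2 drops to a double bond, and C9-C8 drops to a single bond. The product is a five-membered ring with no formal charge, and its C9, bonded to four different groups, is drawn with a defined configuration. The level is B3LYP-D3(BJ)/def2-SVP throughout, and the kind of energy is electronic; barriers are heights above the separated molecules; a solvent model enters by single points alone, on the geometries optimised in the gas phase. For this step a barrier of 11.6 kcal/mol in the gas phase stands beside one of 14.7 kcal/mol in a conductor-like polarizable continuum model of acetonitrile, and the shift is +3.1 kcal/mol. With 217 steps of this class counted, the median of the shifts is +2.2 kcal/mol, and +1.4 kcal/mol to +3.0 kcal/mol is the span of eight in ten; this step belongs to those counted and lies above that span. Where a further step of this class comes in, to get the barrier in the conductor-like model of acetonitrile, add 2.2 kcal/mol to the one in the gas phase; the margin that goes with the estimate is 0.8 kcal/mol, the span's greatest distance from the median; the margin is on the shift alone, not on how true the continuum model is. Carried out on this step, the rule gives 11.6 kcal/mol plus 2.2 kcal/mol, that is 13.8 kcal/mol; in the conductor-like model of acetonitrile the calculation finds 14.7 kcal/mol; the gap, 0.9 kcal/mol, lies outside the margin; with nothing added the gap would be 3.1 kcal/mol.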